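Which bonds have to be made and which broken in `COC(=O)[CH:7]=[N+:8]=[N-:5].FC(F)[C:9]#[CH:1]>>COC(=O)[C@@H:7]1[N:8]=[N:5][CH:1]=[C:9]1C(F)F`?

The step drawn here, read from left to right, is a 1,3-dipolar cycloaddition of a diazo compound to an alkyne.

Two bonds are new on the product side: C7-C9 and N5-C1. On the left stand two separate molecules. One is methyl diazoacetate, a chain of C7, N8 and N5 with a methyl ester group on C7, which also carries one hydrogen; as drawn, N8 has a formal positive charge and N5 a formal negative one. The other is an alkyne with the triple bond C9-C1; C1 is its terminal carbon and bears one hydrogen, and C9 bears the difluoromethyl group. On the right stands one neutral molecule, a ring of five atoms in the order C7, N8, N5, C1, C9. No bond is broken outright in the drawing. C7-N8, double on the left, drops to a single bond. C9-C1 is a double bond in the ring, and N8 and N5 are joined by the ring's other double bond. C7 has four different neighbours in the ring compound, namely the hydrogen, the ester carbon, N8 and C9, and the drawing gives it one definite configuration.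

Each reaction energy is taken between the separate, relaxed molecules of the two sides; the comparison is of electronic energies in the gas phase; the geometries come from B3LYP-D3(BJ)/def2-SVP and stay the same at both levels. From B3LYP-D3(BJ)/def2-SVP to B3LYP-D3(BJ)/def2-TZVP this step's reaction energy goes from -50.4 kcal/mol to -44.0 kcal/mol; that is a shift of +6.4 kcal/mol. Among the 479 steps counted for this class, the shift has a median of +5.4 kcal/mol, eight of ten from +4.5 kcal/mol to +7.5 kcal/mol; this step is among those counted and lies inside that span. Given a further step of the class, the class's rule gives its reaction energy at B3LYP-D3(BJ)/def2-TZVP as the one at B3LYP-D3(BJ)/def2-SVP plus 5.4 kcal/mol; the margin is 2.1 kcal/mol (how far the span above reaches from its median); the margin is on the shift between the two levels alone, not on how accurate either level is. Applied to this step, the rule turns -50.4 kcal/mol into -45.0 kcal/mol (plus 5.4 kcal/mol); at B3LYP-D3(BJ)/def2-TZVP the calculation gives -44.0 kcal/mol, a gap of 1.0 kcal/mol, inside the margin.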